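`C[C:4]1=[CH:3][CH:2]=[CH:9]C1.O=C[C:6](Br)=[CH2:1]`

One group is swapped, and nothing else. The methyl member has a methyl group on C4 of the five-membered ring `CC1=CC=CC1`. The chloro member has a chlorine atom on that same carbon, in `ClC1=CC=CC1`. The partner is `C=C(Br)C=O` in both.

Now I place the group. I write out the methyl reaction: `C[C:4]1=[CH:3][CH:2]=[CH:9]C1.O=C[C:6](Br)=[CH2:1]>>C[C@:4]12C[C@H:9]([CH:2]=[CH:3]1)[C@:6](Br)(C=O)[CH2:1]2`. Two bonds form: C4-C1 and C9-C6. C3-C2 rises to a double bond. C4-C3 drops to a single bond, C2-C9 drops to a single bond, and C1-C6 drops to a single bond. That settles the position: the group stands directly on an atom that gains a bond.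

Three questions are open. What does the swap do to the barrier? Does the C4-C1 distance at the transition state respond? Does C9-C6, the new bond at the other end of the diene, respond?

I take the energy question now. The level is ωB97M-V/def2-TZVP//B3LYP-D3(BJ)/def2-SVP in the gas phase and the energies are given in electronic energy, unless something else is named; a barrier is counted from the separated molecules. For the swap itself, from the methyl member to the chloro member the barrier in electronic energy above the separated molecules at ωB97M-V/def2-TZVP//B3LYP-D3(BJ)/def2-SVP in the gas phase goes up by 1.2 kcal/mol, from 10.9 kcal/mol to 12.1 kcal/mol.

That is the effect. Now I go to the structures behind it, one member at a time. The bond to look at now is C4-C1, the one at the carbon with the group. C9-C6 goes beside it. C9-C6 at the transition state of the methyl member, 2.59 Å, is longer than C4-C1, 2.02 Å. I turn to the chloro member and measure the same pair. C4-C1 at the transition state of the chloro member, 2.03 Å, is shorter than C9-C6, 2.58 Å.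

Distances alone leave me short of a measure of progress, and I want one. By bond order is meant the Wiberg bond order in the IAO basis, at B3LYP-D3(BJ)/def2-SVP. Which of the two new bonds has come further in each member? At the transition state of the methyl member, C9-C6 is less advanced than C4-C1. In the other member, at the transition state of the chloro member, C9-C6 is less advanced than C4-C1. And where along the path do these structures stand? For that, the transition state is early in both members. I set the two side by side, bond by bond. The two members are about the same in the C4-C1 distance, the C9-C6 distance, the share of its change in bond order that C4-C1 has made and the share of its change in bond order that C9-C6 has made, all at the transition state.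

Now the far side of the step. The products are `C[C@@]12C=C[C@@H](C1)[C@](Br)(C=O)C2` and `O=C[C@]1(Br)C[C@]2(Cl)C=C[C@H]1C2`. Where does each step end in energy? The reaction energy in electronic energy between the separate, relaxed molecules of the two sides at ωB97M-V/def2-TZVP//B3LYP-D3(BJ)/def2-SVP in the gas phase for the methyl member, -31.8 kcal/mol, and that for the chloro member, -32.6 kcal/mol, are about the same.

One look back at the barrier closes it. The barrier in electronic energy above the separated molecules at B3LYP-D3(BJ)/def2-SVP in the gas phase for the methyl member, 4.8 kcal/mol, and that for the chloro member, 5.5 kcal/mol, are about the same.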